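`[N-:3]=[N+:1]=[O:4].COC(OC)[CH:2]=[C:6](C)C>>COC(OC)[C@H:2]1[O:4][N:1]=[N:3][C:6]1(C)C`

`[N-:3]=[N+:1]=[O:4].CC(C)(C)O[CH:2]=[C:6](C)C>>CC(C)(C)O[C@@H:2]1[O:4][N:1]=[N:3][C:6]1(C)C`

As drawn, from left to right, either reaction is a 1,3-dipolar cycloaddition of nitrous oxide to an alkene.

The dimethoxymethyl member carries a dimethoxymethyl group on C2 and the tert-butoxy member carries a tert-butoxy group on C2, and that is the single change between the two structures. In the dimethoxymethyl member, C2 is joined to a carbon holding one hydrogen and two methoxy groups; in the tert-butoxy member, C2 is joined to an oxygen holding a tert-butyl group. Either way the group sits directly on an atom that gains a bond. The rest is common to both. Nitrous oxide is a chain of three atoms, N3, N1 and O4, with N1 in the middle, a formal plus charge on N1 and a formal minus charge on N3. The alkene has its double bond between C2 and C6; C2 also bears one hydrogen, and C6 bears two methyl groups. O4-C2 forms and N3-C6 forms, and no bond breaks outright. C2-C6 drops to a single bond, and O4-N1 drops to a single bond. Each product is a ring of five atoms, running C2, O4, N1, N3, C6, with a double bond between N1 and N3 and no formal charges. The group stays on C2, and the two methyl groups stay on C6.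

Gaps of 1.0 kcal/mol or less are left uncalled; all barriers here are electronic energies in the gas phase; no structure is optimised anew for either level: the geometries are those of B3LYP-D3(BJ)/def2-SVP; the zero of both barriers is the separated molecules.

At B3LYP-D3(BJ)/def2-SVP, the dimethoxymethyl member has a barrier of 23.2 kcal/mol and the tert-butoxy member one of 19.5 kcal/mol; between the two lies a gap of 3.7 kcal/mol, the tert-butoxy member being the lower.

The dimethoxymethyl member's barrier stands at 27.0 kcal/mol and the tert-butoxy member's at 22.9 kcal/mol at B3LYP-D3(BJ)/def2-TZVP; the gap is 4.1 kcal/mol, and the lower barrier is the tert-butoxy member's.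

Set against B3LYP-D3(BJ)/def2-SVP, B3LYP-D3(BJ)/def2-TZVP moves the dimethoxymethyl member's barrier by +3.8 kcal/mol and the tert-butoxy member's by +3.4 kcal/mol: the gap (the tert-butoxy member's barrier less the dimethoxymethyl member's) goes from -3.7 kcal/mol to -4.1 kcal/mol and so moves by 0.4 kcal/mol.

Over 107 counted pairs, made of 124 reactions of this class, barriers move by 3.3 kcal/mol in the median, gaps by 0.3 kcal/mol, each taken without its sign; in eight of ten pairs the gap moves by 0.5 kcal/mol at most; the order that is called at B3LYP-D3(BJ)/def2-SVP, in 56 pairs, stands at B3LYP-D3(BJ)/def2-TZVP in 52, is turned round in none and is too close to call in 4; the count takes in this pair too.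

Where a further pair of the class comes in, the gap at B3LYP-D3(BJ)/def2-TZVP is estimated as the gap at B3LYP-D3(BJ)/def2-SVP, plus or minus 0.5 kcal/mol in eight cases of ten; a barrier by itself moves by 3.3 kcal/mol in the median, at least twice as far as a gap (0.3 kcal/mol); these numbers leave aside how near either level comes to the truth.

Worked on this pair: a move of 0.4 kcal/mol, within the allowance of 0.5 kcal/mol; the pair's order holds: the tert-butoxy member has the lower barrier at B3LYP-D3(BJ)/def2-SVP and at B3LYP-D3(BJ)/def2-TZVP.

How often such an estimate holds was counted on some computed cases of the class; for further cases it may hold less often.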